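The groups at the reacting atoms can be read directly from the drawings of the two molecules. The pyrone `COC(=O)[c:9]1c(=O)o[cH:1][cH:7][cH:4]1` is a six-membered ring that holds one oxygen atom, with a carbonyl carbon bonded to that oxygen. Its atom C9 carries a methyl ester group and no hydrogen, and its ring neighbours are the carbonyl carbon and C4. Its atom C1 carries one hydrogen, and its ring neighbours are the ring oxygen and C7. C4 and C7 each carry one hydrogen and no other group. The alkene `COC(=O)O[CH:6]=[CH2:8]` has two carbons of a different kind: C6 carries one hydrogen and the oxygen of a methyl carbonate group, and C8 is a methylene end with no group on it. The whole step is drawn as `COC(=O)[c:9]1c(=O)o[cH:1][cH:7][cH:4]1.COC(=O)O[CH:6]=[CH2:8]>>COC(=O)O[C@@H:6]1[C@@:9]2(C(=O)OC)C(=O)O[C@H:1]([CH:7]=[CH:4]2)[CH2:8]1`.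

The step drawn here, read from left to right, is a Diels-Alder reaction of a 2-pyrone with an alkene.

Two bonds form, and each joins the alkene to the pyrone. C9-C6 is a new bond between the ring carbon that bears the ester group and the alkene carbon that bears the carbonate oxygen. C1-C8 is a new bond between the ring carbon bonded to the ring oxygen and the methylene end. Within the pyrone, C9-C4 drops to a single bond, C7-C1 drops to a single bond, and C4-C7 rises to a double bond. In the alkene, C6-C8 drops to a single bond. No bond breaks.

The product `COC(=O)O[C@@H:6]1[C@@:9]2(C(=O)OC)C(=O)O[C@H:1]([CH:7]=[CH:4]2)[CH2:8]1` is bicyclic. C9 and C1 are its bridgehead atoms, joined by three bridges of two atoms each: C4 and C7, which share the double bond; the ring carbonyl carbon and the ring oxygen; and C6 and C8. C9 has four carbon neighbours: the ester carbon, the ring carbonyl carbon, C4 and C6. C6 carries the carbonate oxygen and one hydrogen, and C8 is a methylene group between C6 and C1. The ester group, the carbonate group and the ring carbonyl group are drawn unchanged on both sides. The product is drawn with a defined configuration at C6, C9 and C1.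

How far a bond has come means the share that it has made of its change in Wiberg bond order between the path's two ends; energies are electronic, at B3LYP-D3(BJ)/def2-SVP, in the gas phase, counted from the complex of the two partners. This step's barrier is 22.1 kcal/mol and its reaction energy -13.8 kcal/mol. The saddle point has C9-C6 at 2.52 Å (bond order 0.24) and C1-C8 at 1.96 Å (bond order 0.52). 39%: so far, on the mean, the two forming bonds have come at the saddle point; over 32 steps of the class, computed alike, the median is 40%, and the middle eight tenths run from 37% to 42%: this step lies inside that span. Of these steps the half with a reaction energy of -13.6 kcal/mol or under has its saddle points at a median of 40%, the other half at 42%: in this class the bonds have come less far at the saddle points of the more downhill steps; this step is of the more downhill half. Three classes computed alike, in the order of their median reaction energies, each with that median and with the median of how far the bonds have come at its saddle points: a ring closure of an N-acyl nitrile imine to a 1,3,4-oxadiazole, 44 steps: -31.9 kcal/mol, 16%; this step's class, 32 steps: -13.6 kcal/mol, 40%; a loss of carbon monoxide from a pyrrole-2,3-dione to an imidoylketene, 128 steps: +37.8 kcal/mol, 74%. In this step's class the bonds have come within 3 points of the class's median in eight of ten or more of the steps: so much to allow for on a next step of the class; less far the more downhill that next step is. This step's reaction energy is better taken from ωB97M-V/def2-TZVP, which on the same geometries gives -22.1 kcal/mol. At ωB97M-V/def2-TZVP the median reaction energy for this step's class would be about -21 kcal/mol in place of -13.6 kcal/mol. At ωB97M-V/def2-TZVP the median reaction energy for the ring closure of an N-acyl nitrile imine to a 1,3,4-oxadiazole would be about -41 kcal/mol in place of -31.9 kcal/mol. At ωB97M-V/def2-TZVP the median reaction energy for the loss of carbon monoxide from a pyrrole-2,3-dione to an imidoylketene would be about +29 kcal/mol in place of +37.8 kcal/mol.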